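Let us put on the board what the forecaster could see: the two drawn structures, the list of bonds that change, and the questions asked. It saw no energy and no geometry from any calculation.

The reactant is `C[C:8]1=N[CH:7]1[CH:5]1C[C:1]1=O`. It holds two three-membered rings. One contains C8, a nitrogen and C7, and C8 carries a methyl group and a double bond to the nitrogen. The other contains C5, a methylene carbon and the carbonyl carbon C1. The two rings are joined through C7-C5. The product is `C[C:8]1=N[CH:7]=[CH:5]C[C:1]1=O`, a single six-membered ring. Between the two drawings C1-C5 breaks, C8-C7 breaks, and C1-C8 forms, while C7-C5 rises to a double bond. The four reacting atoms C1, C5, C7 and C8 make a ring of four at the saddle point.

Now the reasoning from the drawings alone. The forecaster reasoned that opening two small rings would place the product well below the reactant. It reasoned that the transition state should therefore look like the reactant. The breaking bonds should be stretched only a little, and the new contact between C1 and C8 should still be long. The forecaster thought that the nitrogen-bearing ring would resist opening. It expected the whole event to happen in one act. The forecaster argued that the rings would have to twist for C1 to reach C8, so that the barrier should be neither small nor large.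

We turn to the geometry of the saddle point. The calculation gives 1.65 Å for C1-C5 and 1.71 Å for C8-C7 and 2.09 Å for C1-C8 at the transition state. To say how much bonding is left we need a convention: by bond order is meant the Wiberg bond order in the IAO basis, by charge the IAO charge, at B3LYP-D3(BJ)/def2-SVP on the data set's geometries. On that scale the calculation gives C1-C5 with a bond order of 0.64 at the transition state, C8-C7 with a bond order of 0.53 and C1-C8 with a bond order of 0.31. The linking bond comes out as C7-C5 with a bond order of 1.12. On how far each has come: C1-C5 has made 33% of its change in bond order, and C8-C7 has made 45% of its change in bond order. For the new bond, C1-C8 has made 31% of its change in bond order. Over the set, on average the three forming and breaking bonds stand at 36% of their change in bond order. The charges at the four reacting atoms are the next thing to write down. The calculation puts a charge of 0.35 e on C1 and a charge of -0.24 e on C5. On the other ring it puts a charge of 0.12 e on C8 and a charge of 0.08 e on C7.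

Now we need energies, and a word on how they are counted: what follows is electronic energy at B3LYP-D3/TZVP in the gas phase wherever nothing else is named, with each barrier counted from the reactant as the data set optimised it on its own. The saddle point and the energies, at B3LYP-D3/TZVP, come from the RGD1 data set, which assigned the saddle point to this reaction with a trained classifier and reports no path followed from it at a DFT level; ours, on the data set's geometries, are the bond orders and charges, at B3LYP-D3(BJ)/def2-SVP. The data set lists this step in the opposite direction: the side told here as the reactant is the one that it lists as the product, and the barrier told here is counted from the data set's own energies of the saddle point and of that side.

How high is the climb? The calculation gives a 43.1 kcal/mol barrier in electronic energy at B3LYP-D3/TZVP in the gas phase (above the reactant as the data set optimised it on its own). For the two sides of the step it gives a reaction energy of -62.2 kcal/mol in electronic energy at B3LYP-D3/TZVP in the gas phase (between the molecules of the two sides, each as the data set optimised it on its own). For the way back we write down a reverse barrier in electronic energy at B3LYP-D3/TZVP in the gas phase (above the product as the data set optimised it on its own) that comes to 105.3 kcal/mol.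

That leaves the verdicts, item by item. On the look of the transition state: the blind forecast that the transition state would be early holds: the saddle point is early. On the new bond: the blind forecast of 2.20 Å for C1-C8 at the transition state was 0.11 Å too long, which counts as a hit. On the bond of the nitrogen ring: the forecast of 1.95 Å for C8-C7 was 0.24 Å too long. On the height: the blind forecast of 24.0 kcal/mol for the barrier in electronic energy at B3LYP-D3/TZVP in the gas phase (above the reactant as the data set optimised it on its own) was 19.1 kcal/mol too low.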